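`O=[C:8]1[CH:1]=[C:5](Cl)[C@H:6]1c1cccnc1`

One bond has to break, C8-C6, and no new bond has to be made between atoms that were apart; the other three bonds only change order. Here is the step as drawn: `O=[C:8]1[CH:1]=[C:5](Cl)[C@H:6]1c1cccnc1>>O=[C:8]=[CH:1]/[C:5](Cl)=[CH:6]/c1cccnc1`. As drawn, from left to right, this step is an electrocyclic ring opening of a cyclobutenone to a vinylketene.

Start with the left side. The reactant is a four-membered ring with a ketone in it. C8 is the carbonyl carbon, C1 is the ring carbon with one hydrogen, C5 carries the chlorine, and C6 carries a hydrogen and the pyridine ring. The ring runs C8, C1, C5, C6 and back to C8, with its double bond between C1 and C5. Cut C8-C6 and the ring is gone: what is left is an open chain.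

Now the right side. C8-C1 rises to a double bond, so C8 ends up with double bonds to both the oxygen and C1. C5-C6 rises to a double bond. C1-C5 drops to a single bond. The carbon-oxygen double bond at C8 stays as drawn. The chlorine stays on C5, the pyridine ring stays on C6, and C1 and C6 each keep their hydrogen. C6 is a stereocentre on the left and a double-bond carbon on the right.

That leaves questions for the calculation. Does the path run in one go, or is there a stop along the way? How high is the top? And where on the path does that top lie, measured by the bond changes?

What follows is electronic energy at B3LYP-D3(BJ)/def2-SVP in the gas phase wherever nothing else is named, with each barrier counted from the minimum at the reactant end of the path. The bond orders are of Wiberg's kind, in the IAO basis.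

On the shape of the path, the path runs in one stage.

The bond to watch on the climb is C8-C6, the one that holds the ring closed. Look at how long that bond is as the energy comes close to the top. At 50% of the stretch of the path in which the bonds change the electronic energy at B3LYP-D3(BJ)/def2-SVP in the gas phase is 17.5 kcal/mol above the minimum at the reactant end of the path, with C8-C6 at 2.06 Å (bond order 0.48).

At what point on the path is this bond midway through its change? C8-C6 is half changed at 51% of the stretch of the path in which the bonds change.

And the top itself? The transition state comes at 56% of that stretch, and judged by how far the bond changes have come, the transition state is central.

How high is that top? In the calculation, the climb comes out as a barrier of 18.0 kcal/mol in electronic energy above the minimum at the reactant end of the path at B3LYP-D3(BJ)/def2-SVP in the gas phase. Beside it stands a barrier of 23.3 kcal/mol in electronic energy above the minimum at the reactant end of the path at ωB97M-V/def2-TZVP//B3LYP-D3(BJ)/def2-SVP in the gas phase.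

On the far side of the top, look again at the gap between C8 and C6, the two carbons that shared the ring bond. At 97% of the stretch of the path in which the bonds change the electronic energy at B3LYP-D3(BJ)/def2-SVP in the gas phase is 8.7 kcal/mol above the minimum at the reactant end of the path, with C8-C6 at 2.52 Å (bond order 0.09). At 97% of that stretch the path is not yet at its end: the energy there lies 13.3 kcal/mol above the minimum at the product end of the path. The calculation gives a reaction energy in electronic energy between the minima at the two ends of the path at B3LYP-D3(BJ)/def2-SVP in the gas phase that comes to -4.6 kcal/mol.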